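`O1c2cc(ccc2OCC1)[C:2]([CH:1]1[CH2:6][CH2:5][N:4]([CH2:7][CH2:3]1)Cc1nc(-c2ccc(cc2)Cl)sc1)=O`

The ring C3-C7-N4-C5-C6-C1 is what moves, and we draw the whole molecule on the board: `O1c2cc(ccc2OCC1)[C:2]([CH:1]1[CH2:6][CH2:5][N:4]([CH2:7][CH2:3]1)Cc1nc(-c2ccc(cc2)Cl)sc1)=O`. What happens here is a piperidine ring leaving its chair. We walk around it: C3 and C7 on one side, C5 and C6 on the other, link N4 to C1. N4 carries a methylene that leads to a thiazole, and that thiazole bears a chlorophenyl group. C1 carries the ketone carbon C2, and C2 holds a benzodioxane. These arms ride on the ring as it folds. Energies and geometries were computed with a neural network potential, OrbMol v2. The drawing leaves us with questions. Which way does C2 point from C1 in the chair? What form does the ring reach at the other minimum? How much pyramid does N4 keep along the path? How deep does the pucker run at each point? What does the trip cost? In the chair, C2 on C1 is equatorial. From the chair the ring moves to a boat-like form. At the transition state the sum of the three bond angles at N4 comes to 355°; it is about 350° in the chair and about 340° in the boat-like form. In the chair the ring's puckering amplitude is 0.55 Å, at the transition state 0.50 Å, in the boat-like form 0.71 Å. The zero is the first minimum, with gas-phase electronic energy. The path asks for a climb of 8.9 kcal/mol to the saddle point. One starting conformer stands behind the barrier. Counted from the start, the final form is 4.1 kcal/mol higher. The potential aims to copy ωB97M-V/def2-TZVPD. On the board we also write a barrier of 4.8 kcal/mol for the way back. Other ways out of this chair, and the other chair, were not computed.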